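Bonds to make and break in `CCOC(=O)/[CH:2]=[CH:6]/[CH:4]=[CH:3]\[CH:1]=[C:5]=O>>CCOC(=O)[C@@H:2]1[CH:6]=[CH:4][CH:3]=[CH:1][C:5]1=O`, by label: C5-C2 forms, as the one new connection between atoms. As drawn, from left to right, this step is a six-electron ring closure of a dienylketene to a cyclohexa-2,4-dienone. On the left is an open chain with an ethyl ester group on C2. From there the drawing runs C2 double to C6, C6 single to C4, C4 double to C3, C3 single to C1, C1 double to C5, and C5 double to oxygen, which makes C5 the ketene end. The C2-C6 double bond is drawn trans, with the ester group and C4 on opposite sides. The C3-C4 double bond is drawn cis, with C6 and C1 on the same side. On the right is a six-membered ring with C5 as its ketone carbon, bonded to both C1 and C2. C6-C2 drops to a single bond. C4-C6 rises to a double bond. C3-C4 drops to a single bond. C1-C3 rises to a double bond. C5-C1 drops to a single bond. At the other reacting atom, C2 carries one hydrogen and the ester group. In the ring it has four different neighbours and is a stereocentre, drawn in one configuration. Electronic energies in the gas phase are used throughout; the two levels differ in how the energy is computed, not in the structures: the geometries are those of B3LYP-D3(BJ)/def2-SVP; by reaction energy is meant the difference between the reactant and the product, each at its lowest located minimum. At B3LYP-D3(BJ)/def2-SVP this step's reaction energy is -16.6 kcal/mol; at B3LYP-D3(BJ)/def2-TZVP it is -13.1 kcal/mol: the reaction energy shifts by +3.5 kcal/mol. In this class, with 127 steps counted, the median shift is +3.3 kcal/mol and eight of ten fall between +2.5 kcal/mol and +4.2 kcal/mol; this step is among those counted and lies inside that span. For a further step in this class, its reaction energy at B3LYP-D3(BJ)/def2-SVP plus 3.3 kcal/mol stands for the one at B3LYP-D3(BJ)/def2-TZVP; 0.9 kcal/mol is the margin, that span's farthest reach from its median; the margin tells how well the one level can stand in for the other in this class, not how accurate either is. Applied to this step, the rule turns -16.6 kcal/mol into -13.3 kcal/mol (plus 3.3 kcal/mol); the calculation at B3LYP-D3(BJ)/def2-TZVP has -13.1 kcal/mol, a gap of 0.2 kcal/mol, inside the margin.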